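At the reactant end of the path every bond stands as drawn, and the molecule is `C[C:7](=[O:8])[N:2](c1ccco1)[Si:4](C)(C)C`. The other end of the path is `C/[C:7]([O:8][Si:4](C)(C)C)=[N:2]\c1ccco1`. As drawn, from left to right, this step is a 1,3-shift of a silyl group from nitrogen to oxygen.

What does the reactant carry at its nitrogen? N2 has three neighbours: the carbonyl carbon C7, the silicon Si4 and a carbon of a furan ring. That ring has five atoms, four carbons and one oxygen. The ring carbon bonded to N2 is also bonded to the ring oxygen. The reactant is thus an amide whose nitrogen bears a silyl group and a furyl group.

What sits on the other reacting atoms? C7 carries a methyl group, a double bond to O8 and a single bond to N2. O8 has C7 as its one neighbour. Si4 carries three methyl groups beside its bond to N2.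

How are the reacting atoms linked? They form a chain of four atoms: O8, C7, N2, Si4. N2 and O8 are both bonded to C7, and Si4 is bonded to N2 at the reactant end of the path and to O8 at the product end.

Which bonds change? Si4-O8 forms. Si4-N2 breaks. N2-C7 rises to a double bond. C7-O8 drops to a single bond. That makes one bond formed, one bond broken and two bonds changing their order, all in the same step and all among the same four atoms.

What stays in place? The methyl group stays on C7, the three methyl groups stay on Si4, and the furyl group stays on N2. The furan ring is drawn alike at both ends of the path.

What does the product carry? Reactant and product hold the same atoms, and the two are isomers. N2 has two neighbours in the product, C7 and the ring carbon of the furyl group. C7 carries the methyl group, N2 and O8. O8 stands between C7 and Si4, and Si4 keeps its three methyl groups.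

A bond's progress is the share made of its change in Wiberg bond order from end to end of the path; the energies, electronic, in the gas phase, at B3LYP-D3(BJ)/def2-SVP, count from the minimum at the reactant end of the path. The step has a barrier of 18.6 kcal/mol and a reaction energy of +1.8 kcal/mol. At the saddle point Si4-O8 measures 2.03 Å (bond order 0.37) and Si4-N2 measures 2.06 Å (bond order 0.44).

At the saddle point the two forming and breaking bonds have come 47% of their way on the mean; its class, 75 steps computed alike, has a median of 50%, with eight of ten from 47% to 55%: this step lies at the lower edge of that span, within a point of its end. Halved at the median of their reaction energies, +4.7 kcal/mol, these steps show a median of 48% at the saddle points of the less uphill half and of 51% in the other half: in this class the bonds have come less far at the saddle points of the less uphill steps; this step is of the less uphill half. Beside two other classes computed alike, from the most downhill on, each with its median reaction energy and the median of how far the bonds have come at its saddle points: a 1,3-dipolar cycloaddition of an azomethine imine to an alkene, 123 steps: -37.4 kcal/mol, 31%; a transfer of two hydrogens from formic acid to a carbonyl group, drawn as one step, 124 steps: -17.4 kcal/mol, 42%; this step's class, 75 steps: +4.7 kcal/mol, 50%. Eight of ten or more of the steps of this step's class keep within 5 points of its median; allow for as much on a next step of the class; less far the less uphill that next step is.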